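Look at what sits on the two reacting atoms in this drawing: `COCC1([S@@H+:9][Si-:2](C)C)CC1>>COCC1([S:9][SiH:2](C)C)CC1`. The step drawn here, read from left to right, is a shift of a hydrogen from sulfur to silicon in the Lewis adduct of a silylene with a single thiol molecule, the second half of the insertion into the S-H bond, computed in the gas phase.

Take the left side to begin with. What do you find there? A single molecule, carrying two formal charges: plus on the sulfur S9, minus on the silicon Si2. Which groups sit on these two atoms? S9 holds the hydrogen H9, and it is joined to a ring carbon that also bears a methoxymethyl group. Si2 holds two methyl groups and no hydrogen at all. The ring in this molecule is a cyclopropane, three carbons in all.

Now the right side. How many molecules do you count there? Again a single one, and this time it carries no formal charge on any atom. Where is H9 in this structure? On Si2. Which bond is new, then? Si2-H9 forms, and that is the one new bond you can draw on this side. Which bond is gone? S9-H9 breaks, and S9 has no hydrogen on it now. Count the bonds at each reacting atom as well: S9 has three on the left and two on the right, Si2 has three on the left and four on the right.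

The two reaction energies told here are taken between the reactant and the product, each at its lowest located minimum, as the product side's energy less the reactant side's; the class is one in which one molecule becomes another; everything here is at B3LYP-D3(BJ)/def2-SVP in the gas phase, the geometries and harmonic frequencies too; 298.15 K, every species an ideal gas at 1 atm; the entropy term means minus the temperature times the entropy of the product side less that of the reactant side, so lost entropy shows as a plus. This step has an electronic reaction energy of -55.3 kcal/mol; in free energy it stands at -53.8 kcal/mol: a correction of +1.5 kcal/mol. By itself the entropy term is +1.2 kcal/mol: no molecule is gained or lost, so almost none of the free motion becomes vibration, or vibration free motion; the remaining +0.3 kcal/mol of the correction comes from zero-point energy and thermal enthalpy. Whatever the class, over 17,607 computed steps in which one molecule becomes another, the largest with 26 non-hydrogen atoms, the median of the corrections is +0.1 kcal/mol and four in five fall between -1.6 kcal/mol and +3.1 kcal/mol; a step of an unknown class can go by the rule by the count of molecules: its electronic reaction energy alone, with a margin of 3.0 kcal/mol. +1.3 kcal/mol is the median correction of 141 counted steps of this one class; four in five of them lie from +0.5 kcal/mol to +2.2 kcal/mol; this step's own correction lies inside that range. With the class known, add 1.3 kcal/mol to a further step's electronic reaction energy to get the one in free energy, with a margin of 0.9 kcal/mol (how far that range reaches from its median: at least four in five of the counted steps stay within that margin); such a margin covers the correction alone and says nothing of how accurate either reaction energy is; 0.9 kcal/mol on a median correction of 1.3 kcal/mol: more than half: what the class adds for a further step is the direction of the correction more than a number. On this step the rule by the count of molecules adds nothing: -55.3 kcal/mol against -53.8 kcal/mol computed, 1.5 kcal/mol apart, inside the count's margin of 3.0 kcal/mol. By the class's median, -55.3 kcal/mol plus 1.3 kcal/mol, the estimate for this step is -54.0 kcal/mol: a gap of 0.2 kcal/mol to the computed -53.8 kcal/mol, inside the class's margin of 0.9 kcal/mol; of the two the class's rule lands nearer.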